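`CC(C)(C)[S@:6](=[O:2])[S:9][CH2:8]c1cc(F)cc(F)c1>>CC(C)(C)[S:6][OH:2].Fc1cc(F)cc([CH:8]=[S:9])c1`

`CC(C)(C)[S@@:6](=[O:2])[S:9][CH2:8]c1c(F)c(F)c(F)c(F)c1F>>CC(C)(C)[S:6][OH:2].Fc1c(F)c(F)c([CH:8]=[S:9])c(F)c1F`

One class holds both reactions shown: taken from left to right as drawn, either one is a syn elimination of a thiosulfinate over five centres, giving a thiocarbonyl compound and a sulfenic acid.

Both the 3,5-difluorophenyl member and the pentafluorophenyl member have one molecule on the left-hand side and two on the right-hand side. On the left-hand side of each stands a thiosulfinate: S6 carries a tert-butyl group, is doubly bonded to O2 and singly bonded to S9, and S9 is joined to C8, a methylene carbon that bears H8, a second hydrogen and an aryl group. On the right-hand side stand a sulfenic acid, in which the former H8 sits on O2, and a thiocarbonyl compound, in which S9 sits on C8. The right-hand side has the new bond H8-O2. H8-C8 and S9-S6 are gone from it. C8-S9 rises to a double bond, and S6-O2 drops to a single bond. The group changed from one member to the other is the aryl group, and on both sides it sits on C8, an atom whose bonds change. The ring carbon joined to C8 bears no fluorine, and the fluorine atoms stand on the five ring carbons beyond it. In the 3,5-difluorophenyl member two of those carbons carry fluorine and three carry hydrogen; in the pentafluorophenyl member all five carry fluorine.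

One definition serves both members: right-hand side less left-hand side, taken between the separate, relaxed molecules of the two sides; gas phase and electronic energy are common to the four reaction energies; reactants and products keep the structures optimised at B3LYP-D3(BJ)/def2-SVP, at whichever level their energy is computed; which member has the lower, that is the more negative, reaction energy is said only for differences above 1.0 kcal/mol.

At B3LYP-D3(BJ)/def2-SVP, 15.4 kcal/mol is computed as the reaction energy of the 3,5-difluorophenyl member, 18.8 kcal/mol as that of the pentafluorophenyl member: a difference of 3.4 kcal/mol, and the 3,5-difluorophenyl member lies lower.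

The 3,5-difluorophenyl member has a reaction energy of 19.6 kcal/mol at ωB97M-V/def2-TZVP, the pentafluorophenyl member one of 23.0 kcal/mol, so that the 3,5-difluorophenyl member lies 3.4 kcal/mol lower.

Run the pentafluorophenyl member's reaction forwards and the 3,5-difluorophenyl member's backwards, on paper: the energy of that exchange is the pentafluorophenyl member's reaction energy less the 3,5-difluorophenyl member's.

As the level changes, the 3,5-difluorophenyl member's reaction energy shifts by +4.2 kcal/mol, the pentafluorophenyl member's by +4.2 kcal/mol: the difference stays at +3.4 kcal/mol, the same to the tenth.

In this class, where 82 pairs of 64 reactions are counted, the median shift of a reaction energy is 4.4 kcal/mol in size, the median change of a difference 1.2 kcal/mol; eight in ten differences change by 1.9 kcal/mol or less; a lower member is named at B3LYP-D3(BJ)/def2-SVP in 65 pairs; at ωB97M-V/def2-TZVP that member stays lower in 53, gives way in none, and the call is too close in 12; this pair was itself counted for the class.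

If a pair is a new one of this class, take the difference at ωB97M-V/def2-TZVP to be its value at B3LYP-D3(BJ)/def2-SVP: within 1.9 kcal/mol of that value eight times out of ten; of the 65 ranked pairs the ranking survives in 53; one reaction energy alone shifts by 4.4 kcal/mol in the median, at least double the 1.2 kcal/mol of a difference; the accuracy of either level is not what these counts test.

In this pair the difference is the same to the tenth at both settings, within the rule's 1.9 kcal/mol; and the 3,5-difluorophenyl member keeps the lower reaction energy from B3LYP-D3(BJ)/def2-SVP to ωB97M-V/def2-TZVP.

How often such an estimate holds was counted on some computed cases of the class; for further cases it may hold less often.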